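Where on its path does the saddle point of the step `COC(=O)[C:6](/[CH:7]=[N:8]/C1CCC1)=[N+:4]=[N-:9]>>COC(=O)[c:6]1[cH:7][n:8](C2CCC2)[n:9][n:4]1` lie, and how does this step stand among others of its class? The bond that has to be made is N8-N9, and no bond has to be broken outright: every atom of the reactant keeps the neighbours it had, and the new bond joins the two ends of a chain. As drawn, from left to right, this step is a ring closure of an alpha-diazoimine to a 1,2,3-triazole. The reactant is one molecule, and the step involves no second partner. Its reacting atoms form an open chain of five, in the order N9, N4, C6, C7, N8. N9 is the terminal nitrogen of the diazo group and carries the formal negative charge. N4 is the middle nitrogen of that group, carries the formal positive charge and is joined to C6 by a double bond. C6 is the diazo carbon, and it is joined by a single bond to C7. C7 is the imine carbon, and N8 is the imine nitrogen, joined to it by a double bond. The substituents are easily read off the drawing. C6 bears the methyl ester group, attached through its carbonyl carbon. C7 bears one hydrogen. N8 bears the cyclobutyl group, attached through a ring carbon, and so the atom that takes on the new bond is also the one that carries this group. N4 and N9 bear no substituent. The new bond N8-N9 closes the chain into a ring. The triazole ring of the product has five atoms, three nitrogens and two carbons, and the product carries no formal charge. Nothing leaves the molecule, so reactant and product are isomers. In the product N8 is bonded to C7 and N9, and N4 is bonded to N9 and C6. The ester group stays on C6, the hydrogen on C7 and the cyclobutyl group on N8. In the Kekulé form of the product, N8-C7 drops to a single bond. In the same form, C7-C6 rises to a double bond and C6-N4 drops to a single bond. Energies are electronic, at B3LYP-D3(BJ)/def2-SVP in the gas phase, counted from the minimum at the reactant end of the path; how far a bond has come means the share made of its change in Wiberg bond order between the path's two ends. The step has a barrier of 6.8 kcal/mol and a reaction energy of -17.2 kcal/mol. At the saddle point N8-N9 measures 2.27 Å (bond order 0.30). 22%: so far the forming bond has come at the saddle point; over 88 steps of the class, computed alike, the median is 20%, and the middle eight tenths run from 16% to 23%: this step lies at the upper edge of that span, within a point of its end. Of these steps the half with a reaction energy of -20.4 kcal/mol or under has its saddle points at a median of 19%, the other half at 22%: in this class the bonds have come less far at the saddle points of the more downhill steps; this step is of the less downhill half. Its class beside two others computed alike, in the order of their median reaction energies; each gives that median and the median of how far the bonds have come at the saddle points: a 1,3-dipolar cycloaddition of a nitrile imine to a carbonyl group, 66 steps: -43.4 kcal/mol, 26%; this step's class, 88 steps: -20.4 kcal/mol, 20%; a sulfoxide syn elimination, 70 steps: +1.4 kcal/mol, 50%. A next step of this step's class has 4 points to allow for around the class's median: eight of ten or more of its steps keep within that; less far the more downhill that next step is. At the more reliable ωB97M-V/def2-TZVP the median reaction energy for the sulfoxide syn elimination would be about +10 kcal/mol in place of +1.4 kcal/mol.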